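`c1ccc([N-:1][N+:4]#[CH:9])cc1.CCO[C:6]#[CH:5]>>CCO[c:6]1[n:1](-c2ccccc2)[n:4][cH:9][cH:5]1`

`c1ccc([N-:1][N+:4]#[CH:9])cc1.COC[C:6]#[CH:5]>>COC[c:6]1[n:1](-c2ccccc2)[n:4][cH:9][cH:5]1`

As drawn, from left to right, either reaction is a 1,3-dipolar cycloaddition of a nitrile imine to an alkyne.

Same in both: the first partner has a phenyl ring on N1, N1 bonded to N4, and N4 triple-bonded to C9, which carries one hydrogen. N1 bears the formal negative charge and N4 the positive one. The second partner in each case is a terminal alkyne, C5 triple-bonded to C6, with one hydrogen on C5. Two bonds form, C9-C5 and N1-C6. No bond breaks outright: C9-N4 and C5-C6, both drawn triple, end up as bonds of the new ring, and N4-N1 becomes a ring bond too.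

The one change is the group on C6, and C6 is itself a reacting atom, the one that gains the new bond to N1. In the ethoxy member, C6 carries an ethoxy group, attached through its oxygen. In the methoxymethyl member, C6 carries a methoxymethyl group, attached through its methylene carbon, which stands between C6 and the oxygen.

The product ring has five atoms, N1, N4, C9, C5 and C6: a pyrazole with the phenyl on N1. The group stays on C6, right next to N1.

Two barriers that lie 1.0 kcal/mol or less apart count as too close to call; all barriers here are electronic energies in the gas phase; for either member a barrier is the height above the separated molecules; the energies at both levels rest on the geometries optimised at B3LYP-D3(BJ)/def2-SVP.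

The ethoxy member comes to a barrier of 4.4 kcal/mol at B3LYP-D3(BJ)/def2-SVP, the methoxymethyl member to one of 2.9 kcal/mol: the methoxymethyl member has the lower one, by 1.5 kcal/mol.

At ωB97M-V/def2-TZVP one finds a barrier of 8.2 kcal/mol for the ethoxy member and of 6.4 kcal/mol for the methoxymethyl member: the two lie 1.8 kcal/mol apart, and the methoxymethyl member has the lower barrier.

The ethoxy member's barrier moves by +3.8 kcal/mol from B3LYP-D3(BJ)/def2-SVP to ωB97M-V/def2-TZVP, the methoxymethyl member's by +3.5 kcal/mol: the gap (the methoxymethyl member's barrier less the ethoxy member's) goes from -1.5 kcal/mol to -1.8 kcal/mol and so moves by 0.3 kcal/mol.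

Across 35 counted pairs of 56 reactions in this class, by size, the median move is 3.5 kcal/mol for a barrier and 0.3 kcal/mol for a gap, and eight gaps of ten move by 0.9 kcal/mol or less; the order that is called at B3LYP-D3(BJ)/def2-SVP, in 20 pairs, stands at ωB97M-V/def2-TZVP in 17, is turned round in none and is too close to call in 3; the count holds this pair too.

As for a further pair of this class, what the gap is at B3LYP-D3(BJ)/def2-SVP serves as the estimate at ωB97M-V/def2-TZVP, and 0.9 kcal/mol is what eight of ten keep within; against a gap's 0.3 kcal/mol, a barrier's own median move is 3.5 kcal/mol: twice as much or more; these numbers leave aside how near either level comes to the truth.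

Worked on this pair: a move of 0.3 kcal/mol, within the 0.9 kcal/mol that eight of ten keep; and the order stands: the lower barrier is the methoxymethyl member's at B3LYP-D3(BJ)/def2-SVP and at ωB97M-V/def2-TZVP.

How often such an estimate holds was counted on some computed cases of the class; for further cases it may hold less often.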